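The case is a ring opening joined to a hydrogen shift, `CC1(C)C[CH:4](C)[C:9]1(N)[OH:8]>>CC(C)(C[CH2:4]C)[C:9](N)=[O:8]`. The reactant `CC1(C)C[CH:4](C)[C:9]1(N)[OH:8]` is a ring of four carbon atoms. One of them, C9, carries both an amino group and the hydroxyl group made of O8 and H8. Its two neighbours in the ring differ. On one side stands C4, a carbon with one methyl group and one hydrogen; on the other side stands a carbon with two methyl groups, which takes no part in the change. The remaining ring member is a methylene group that links that carbon to C4.

The product `CC(C)(C[CH2:4]C)[C:9](N)=[O:8]` is an open chain ending in a primary amide. Reading the two drawings against each other gives the list of changes. C4-C9 breaks, and with it the ring opens. O8-H8 breaks. C4-H8 forms, so that C4 becomes a methylene group of the chain. The carbon-oxygen bond at C9 rises to a double bond. The reacting atoms C4, C9, O8 and H8 form a ring of four atoms at the transition state.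

Three things remain open when only the drawings are at hand. Where on the path does the transition state lie? Does the hydrogen leave O8 while it arrives at C4, or are these separate events? How high is the barrier?

Two conventions are needed for the walk along the path. For the bonds, charges are IAO charges and bond orders are Wiberg bond orders in the IAO basis. For the energies, what follows is electronic energy at B3LYP-D3(BJ)/def2-SVP in the gas phase wherever nothing else is named, with each barrier counted from the minimum at the reactant end of the path.

The place to begin is the reactant end of the stretch, and the things to look at there are the ring bond at C4 and the distance from H8 to its future partner. In the computed path, at 2% of the stretch of the path in which the bonds change the electronic energy at B3LYP-D3(BJ)/def2-SVP in the gas phase is 24.3 kcal/mol above the minimum at the reactant end of the path, with C4-H8 at 2.41 Å (bond order 0.00), O8-H8 at 0.96 Å (0.86), C4-C9 at 1.90 Å (0.79).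

The next thing to watch is the hydroxyl hydrogen itself, together with the gap between the two carbon atoms. The position of the saddle point comes in here: the transition state lies at 77% of the stretch of the path in which the bonds change. The same three bonds are then read off at that place, where at 77% of the stretch of the path in which the bonds change the electronic energy at B3LYP-D3(BJ)/def2-SVP in the gas phase is 51.4 kcal/mol above the minimum at the reactant end of the path, with C4-H8 at 1.76 Å (bond order 0.20), O8-H8 at 1.06 Å (0.59), C4-C9 at 2.41 Å (0.25).

The question of the two bonds to H8 has a direct answer from the calculation: along the path O8-H8 and C4-H8 change together. The positions behind this statement can be given for each of the two. For the bond to oxygen, O8-H8 is half changed at 81% of the stretch of the path in which the bonds change. For the bond to carbon, C4-H8 is half changed at 84% of that stretch.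

What remains is the height of the climb. The geometry's own level yields a barrier in electronic energy above the minimum at the reactant end of the path at B3LYP-D3(BJ)/def2-SVP in the gas phase that comes to 51.4 kcal/mol. A single-point energy on the same structures gives a barrier in electronic energy above the minimum at the reactant end of the path at ωB97M-V/def2-TZVP//B3LYP-D3(BJ)/def2-SVP in the gas phase that comes to 56.8 kcal/mol.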